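A: On the left of `CN(C)C(=O)[C@@:3]1(C)[CH2:1][N:6](C)[C:2]1=O>>CN(C)C(=O)[C:3](C)=[CH2:1].C[N:6]=[C:2]=O`, C3 carries a methyl group and the dimethylamide group, N6 carries a methyl group, C2 carries the ring carbonyl oxygen, and C1 is a methylene end.

B: How large is the ring in the reactant?

A: Four-membered.

B: And what has to happen to reach the two products on the right?

A: Two bonds break, C3-C2 and C1-N6. C3-C1 rises to a double bond. N6-C2 rises to a double bond. The step drawn here, read from left to right, is a [2+2] cycloreversion of a beta-lactam to an alkene and an isocyanate.

B: That leaves the open questions. Does an intermediate sit between the two ends? Which of the two breaking bonds goes ahead, if either? Where does the transition state lie? And what happens to the charge on the nitrogen?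

A: The path runs in one stage.

B: Then the geometry of the transition state is the next thing to read. Start from the lengths in the reactant.

A: The reactant has C3-C2 at 1.56 Å at the reactant end of the path and C1-N6 at 1.46 Å. The optimised transition state has 1.79 Å for C3-C2 and 2.32 Å for C1-N6 at the transition state. It carries a single imaginary frequency of 430i cm-1.

B: How is the stretching shared between the two bonds in that mode?

A: C3-C2 makes up 80% of the stretching of the two breaking bonds in the imaginary mode.

B: And the bond orders? Which bond has travelled further toward the product?

A: By bond order is meant the Wiberg bond order in the IAO basis, by charge the IAO charge, at B3LYP-D3(BJ)/def2-SVP. The bond order of C1-N6 at the transition state, 0.24, is smaller than that of C3-C2, 0.54. C1-N6 has covered 75% of the way to its product bond order at the transition state, and C3-C2 has covered 40% of the way to its product bond order. Along the path C3-C2 lags behind C1-N6.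

B: What of the two bonds that gain double-bond character?

A: The same structure shows a C3-C1 bond order of 1.28 at the transition state and an N6-C2 bond order of 1.46.

B: Where does that place the transition state between the two ends?

A: The transition state is central, and the two breaking bonds have made 57% of their change in bond order on average at the transition state.

B: Now the two ends of C1-N6. How does the charge move there?

A: The calculation has N6 with a charge of -0.17 e at the reactant end of the path and N6 with a charge of -0.38 e at the transition state. The carbon end shows C1 with a charge of -0.13 e at the reactant end of the path and C1 with a charge of -0.08 e at the transition state.

B: How high is the climb, then?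

A: Here the level is ωB97M-V/def2-TZVP//B3LYP-D3(BJ)/def2-SVP in the gas phase, energies are told in electronic energy and a barrier is measured from the minimum at the reactant end of the path, save where something else is named. The calculation gives a barrier that comes to 59.5 kcal/mol above the minimum at the reactant end of the path, in electronic energy at ωB97M-V/def2-TZVP//B3LYP-D3(BJ)/def2-SVP in the gas phase.

B: What does a continuum medium do to that barrier?

A: The barrier, counted from the reactant at its lowest located minimum, falls by 1.1 kcal/mol on the way from the gas phase into the SMD (solvation model based on density) continuum model of acetonitrile, at B3LYP-D3(BJ)/def2-SVP, in electronic energy. The barrier, counted from the reactant at its lowest located minimum, moves by 0.2 kcal/mol on the way from the gas phase into the SMD (solvation model based on density) continuum model of toluene, at B3LYP-D3(BJ)/def2-SVP, in electronic energy: the two values count as about the same.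

B: And where does the step end?

A: The step ends with a reaction energy that comes to 11.4 kcal/mol between the minima at the two ends of the path, in electronic energy at ωB97M-V/def2-TZVP//B3LYP-D3(BJ)/def2-SVP in the gas phase.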